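`C/[C:7](C1CC1)=[S+:4]\[O-:6].c1coc([C:5]#[CH:9])n1`

Start with what sits on the reacting atoms. C7 carries a methyl group and a cyclopropyl group and is double-bonded to S4. S4 carries the positive formal charge and holds O6, which carries the negative one. On the other partner, C9 is the alkyne end that bears only hydrogen, and C5 bears the oxazolyl ring.

As drawn: `C/[C:7](C1CC1)=[S+:4]\[O-:6].c1coc([C:5]#[CH:9])n1>>C[C@:7]1(C2CC2)[S:4][O:6][C:5](c2ncco2)=[CH:9]1`.

As drawn, from left to right, this step is a 1,3-dipolar cycloaddition of a sulfine (a thiocarbonyl oxide) to an alkyne.

C7-C9 and O6-C5 are the new bonds, and they close a ring of five atoms through C7, S4, O6, C5 and C9. C7-S4 drops to a single bond and C9-C5 drops to a double bond.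

The forecaster reasoned that the alkyl groups on C7 would make it a good nucleophile toward the alkyne. It thought, mistakenly, that the oxazolyl group on C5 would stabilise negative charge building at C9; the group is placed to stabilise such charge at C5 instead. In the forecaster's view, both effects should ease the climb. Bending the linear alkyne and closing the ring should add some cost back. For the overall energy, the forecaster reasoned that the two new bonds would replace the alkyne pi bond and the carbon-sulfur pi bond. It expected that trade to release energy.

Now the height of the climb. A note for later: energies are given in electronic energy at ωB97M-V/def2-TZVP//B3LYP-D3(BJ)/def2-SVP in the gas phase, unless something else is named, and a barrier is counted from the separated molecules. For this saddle point the calculation arrives at a 22.9 kcal/mol barrier in electronic energy above the separated molecules at ωB97M-V/def2-TZVP//B3LYP-D3(BJ)/def2-SVP in the gas phase.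

The blind forecast of 17.0 kcal/mol for the barrier in electronic energy above the separated molecules at ωB97M-V/def2-TZVP//B3LYP-D3(BJ)/def2-SVP in the gas phase was 5.9 kcal/mol too low.

Same geometries, other levels: the barrier in electronic energy above the separated molecules in the gas phase, always with the saddle point and the minima on both sides as optimised at B3LYP-D3(BJ)/def2-SVP, comes to 12.8 kcal/mol at B3LYP-D3(BJ)/def2-SVP, 12.0 kcal/mol at B3LYP-D3(BJ)/6-31G(d), 16.5 kcal/mol at M06-2X/6-31G(d), 12.4 kcal/mol at PBE0-D3(BJ)/def2-SVP and 22.9 kcal/mol at ωB97M-V/def2-TZVP. Take the shifts one at a time, each against the geometry's own level. First, in electronic energy in the gas phase, the change from B3LYP-D3(BJ)/def2-SVP to B3LYP-D3(BJ)/6-31G(d)//B3LYP-D3(BJ)/def2-SVP moves the barrier, counted from the separated molecules, by 0.8 kcal/mol, which counts as about the same. Next, in electronic energy in the gas phase, the change from B3LYP-D3(BJ)/def2-SVP to PBE0-D3(BJ)/def2-SVP//B3LYP-D3(BJ)/def2-SVP moves the barrier, counted from the separated molecules, by 0.4 kcal/mol, which counts as about the same. Then, in electronic energy in the gas phase, the change from B3LYP-D3(BJ)/def2-SVP to M06-2X/6-31G(d)//B3LYP-D3(BJ)/def2-SVP raises the barrier, counted from the separated molecules, by 3.6 kcal/mol.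

The path leads on to the closed ring. The step ends with a -44.6 kcal/mol reaction energy in electronic energy between the minima at the two ends of the path at ωB97M-V/def2-TZVP//B3LYP-D3(BJ)/def2-SVP in the gas phase. The geometry's own level has a -51.2 kcal/mol reaction energy in electronic energy between the minima at the two ends of the path at B3LYP-D3(BJ)/def2-SVP in the gas phase. The two sides taken apart show a -51.5 kcal/mol reaction energy in electronic energy between the separate, relaxed molecules of the two sides at ωB97M-V/def2-TZVP//B3LYP-D3(BJ)/def2-SVP in the gas phase.

The blind forecast of -38.0 kcal/mol for the reaction energy in electronic energy between the separate, relaxed molecules of the two sides at ωB97M-V/def2-TZVP//B3LYP-D3(BJ)/def2-SVP in the gas phase was 13.5 kcal/mol too high.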